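Which bonds change between the labelled atoms in the step `N#Cc1ccc([C:9](=[O:3])[SiH3:8])cc1>>N#Cc1ccc([C:9][O:3][SiH3:8])cc1`, and how high is its barrier?

In the reactant, C9 is a carbonyl carbon with three neighbours: O3 through a double bond, Si8 through a single bond, and a carbon of a benzene ring through a single bond. The step drawn here, read from left to right, is a 1,2-shift of silicon from carbon to oxygen in an acylsilane.

Si8 carries three hydrogens, and C9 is its one neighbour that is a heavy atom. O3 has C9 as its single neighbour in the reactant and bears no hydrogen. The benzene ring has six carbons and two substituents, which stand para to each other: the acyl carbon C9 and a cyano group. Neither the ring nor the cyano group has a bond on the list of changes, and the three hydrogens stay on Si8 throughout the step. Both structures are neutral as drawn and carry no formal charges.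

The change is confined to three atoms, Si8, C9 and O3. One bond forms and one bond breaks. Si8-O3 is the new bond. Si8-C9 is the bond that is lost. C9-O3 drops to a single bond. In the product, O3 bears two single bonds, one to C9 and one to Si8, and the silyl group now stands on oxygen. C9 bears O3 and the ring carbon, and these two neighbours make it a carbene centre as drawn.

Both barriers are electronic energies in the gas phase, counted from the reactant at its lowest located minimum, on geometries from B3LYP-D3(BJ)/def2-SVP. Between B3LYP/def2-SVP and B3LYP-D3(BJ)/def2-SVP this step's barrier moves by +1.4 kcal/mol: from 34.4 kcal/mol to 35.8 kcal/mol. That move has a median of +1.4 kcal/mol in its class (41 steps computed alike) and runs from +0.5 kcal/mol to +2.1 kcal/mol in eight of ten: this step lies inside that span. What to allow for on a next step of this class computed alike: 0.9 kcal/mol around the barrier at B3LYP/def2-SVP with the class's median added, as in eight of ten or more of these steps. For this step the sum is 35.8 kcal/mol and the barrier at B3LYP-D3(BJ)/def2-SVP 35.8 kcal/mol: 0.0 kcal/mol apart, within the allowance; without the median added the miss is 1.4 kcal/mol; this step is one of the 41 steps counted.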